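On seeing `c1nn(c(=O)c([c:4]1[Cl:7])Oc1ccc(OC)cc1)-c1ccc(cc1)C1CC1.[O-:6][c:9]1ccccc1>>[c:9]1([O:6][c:4]2cnn(-c3ccc(C4CC4)cc3)c(c2Oc2ccc(OC)cc2)=O)ccccc1.[Cl-:7]`, the forecaster reasoned that C4 should be open to attack as the beta carbon of an unsaturated carbonyl system. As drawn, the step is an attack by an anion at an aromatic carbon that carries a halogen.

The central ring of the substrate is six-membered and holds two adjacent nitrogens and a carbonyl group. One of those nitrogens bears a phenyl ring with a cyclopropyl group. Chlorine sits on C4, and the neighbouring ring carbon bears an aryloxy group. The phenoxide carries its charge on O6, which is bonded to C9. As drawn, C4-O6 forms and C4-Cl7 breaks. In the product O6 is bonded to both C4 and C9, and chloride stands apart.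

The forecaster argued that addition at C4 could push negative charge onto the neighbouring ring carbon and on to the carbonyl oxygen. It reasoned that the aryl-bearing ring nitrogen would add further electron withdrawal. The forecaster judged that two things would work against this. It thought the aryloxy group would donate electrons and repel the charge beside it. It also judged that phenoxide would give up stabilisation on committing to a bond. Chloride was expected to leave readily once C4 became tetrahedral. The forecaster reasoned that at the saddle point the incoming C4-O6 bond would be well formed but clearly long. It expected C4-Cl7 to be stretched beyond its normal length. The forecaster argued that the full cost of localising the charge and disturbing the ring conjugation would be felt in the barrier.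

OrbMol v2 (a neural network potential) provided both energies and geometries. The scale is gas-phase free energy (Grimme's treatment of low modes, 298 K, 1 atm), from the two partners' complex, if nothing else is said.

How high is the step? The calculation comes to an 11.4 kcal/mol barrier. The blind forecast of 14.0 kcal/mol for the barrier proved 2.6 kcal/mol too high. Across the whole step the two sides stand at a reaction energy of -18.3 kcal/mol, between the two end minima, with the products together as one complex. One starting conformer stands behind the barrier.

Now the structures. Charges and Wiberg bond orders are from GFN2-xTB. The computed saddle point has a bond order of 0.46 for C4-O6 at the saddle point and a bond order of 0.91 for C4-Cl7, beside a bond order of 1.19 for C9-O6. Between the two partners, the phenoxide has given up charge at the saddle point, and the substrate has taken up charge at the transition state.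

What about the distances? For the carbon-oxygen bond, the product has a C4-O6 length of 1.36 Å at the path's product end, and the saddle point shows C4-O6 of length 1.82 Å at the transition state. The guess of 1.85 Å for C4-O6 was 0.03 Å too long. For the bond to chlorine, the reactant has a C4-Cl7 separation of 1.71 Å at the path's start, and the saddle point shows C4-Cl7 of length 1.77 Å at the saddle. The guess of 2.08 Å for C4-Cl7 turned out 0.31 Å too long. The potential approximates ωB97M-V/def2-TZVPD. One shift fitted to DFT on like steps lowered the energy of the saddle point by three tenths of a kcal/mol.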